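The forecaster thought on seeing `C[C:7](C)=[C:3](N)[N:8]=[C:5](N)N>>C[C:7]1(C)[C:5](N)(N)[N:8]=[C:3]1N` that the two ends of the chain would join into a four-membered ring. As drawn, C7 carries two methyl groups, C5 carries two amino groups, C3 carries one amino group, and N8 stands between C3 and C5. C5-C7 forms, C3-C7 drops to a single bond, C3-N8 rises to a double bond and C5-N8 drops to a single bond. Nothing leaves the molecule, and the new ring holds C3, C5, C7 and N8.

The forecaster pictured a four-electron ring closure and judged it costly. It reasoned that the open chain would give up its conjugation on closing. It argued that the closed ring would be cramped and that the new bond would join two fully substituted carbons. It thought the amino groups would stabilise the open chain by delocalization more than the closed ring. The forecaster concluded that the step would run uphill. It reasoned that the barrier would have to exceed the energy of the step by the cost of a twisted transition structure. The forecaster expected a late transition state because the step would run uphill and build a cramped ring. It pictured the forming C5-C7 bond as already short at that point.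

Now the calculation, and first the energy of the whole change. What follows is electronic energy at B3LYP-D3(BJ)/def2-SVP in the gas phase wherever nothing else is named, with each barrier counted from the minimum at the reactant end of the path. Closing the ring comes with a reaction energy in electronic energy between the minima at the two ends of the path at B3LYP-D3(BJ)/def2-SVP in the gas phase that comes to 16.1 kcal/mol. Next is the height of the climb, for which there are three computed figures on one set of structures. One computed figure is a 43.4 kcal/mol barrier in electronic energy above the minimum at the reactant end of the path at M06-2X/def2-TZVP//B3LYP-D3(BJ)/def2-SVP in the gas phase. A second is a 41.4 kcal/mol barrier in electronic energy above the minimum at the reactant end of the path at ωB97M-V/def2-TZVP//B3LYP-D3(BJ)/def2-SVP in the gas phase. The third is a 40.8 kcal/mol barrier in electronic energy above the minimum at the reactant end of the path at B3LYP-D3(BJ)/def2-SVP in the gas phase, and the blind forecast of 44.0 kcal/mol for the barrier in electronic energy above the minimum at the reactant end of the path at B3LYP-D3(BJ)/def2-SVP in the gas phase was 3.2 kcal/mol too high.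

At the top of that climb the calculation locates a saddle point with a single imaginary frequency of 343i cm-1. Along the path the bonds change in one stage. The new ring bond is the one to look at next. It finishes as C5-C7 at 1.61 Å at the product end of the path. On the way there the optimised structure has C5-C7 at 2.21 Å at the transition state, and the forecast of 2.05 Å for C5-C7 was 0.16 Å too short.

That leaves the electrons. By bond order is meant the Wiberg bond order in the IAO basis, by charge the IAO charge. Start with the two carbons that the new bond joins. The methyl-bearing end has C7 with a charge of -0.12 e at the reactant end of the path and C7 with a charge of -0.16 e at the transition state. The amino-bearing end has C5 with a charge of 0.37 e at the reactant end of the path and C5 with a charge of 0.37 e at the transition state. The old chain then shows a C3-C7 bond order of 1.19, a C3-N8 bond order of 1.45 and a C5-N8 bond order of 1.17. The new bond shows a C5-C7 bond order of 0.38. C5-C7 has covered 41% of the way to its product bond order. The blind forecast that the transition state would be late does not hold: this is a central transition state.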